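Faced with `Clc1ccc2c(cc(C[N:4](CCC[CH2:3][Br:2])[C@@H]3C(=O)N(CCC3)C)c([nH]2)=O)c1>>C1C[CH2:3][N+:4]([C@@H]2C(N(CCC2)C)=O)(C1)Cc1cc2c([nH]c1=O)ccc(Cl)c2.[Br-:2]`, the forecaster reasoned that N4 should attack C3 from the back. As drawn, the step is a cyclisation in which an amine drives out bromide from its own chain. I read the drawing for myself. N4-C3 forms and C3-Br2 breaks. The products are a cation with a five-membered ring and bromide. I commit to that and go on.

I follow the forecaster on the barrier. The forecaster argued that the main cost would be separating charge in the gas phase. It reasoned that nothing there would stabilise the developing ion pair. It thought that the attraction between the incipient ammonium and bromide should keep the barrier from being extreme. The substituents on N4 should spread the positive charge, and the lactam carbonyl and the quinolone ring might give the departing bromide some stabilisation. The forecaster also thought that the carbonyl group next to N4 would slightly deactivate its lone pair. The forecaster concluded that these effects should give a barrier under that of small amine and alkyl halide pairs in the gas phase.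

Next I take the geometry. The forecaster pictured a late, ion-pair-like transition state. It expected C3-Br2 to be heavily stretched and N4-C3 to be fairly advanced.

Now I turn to the calculation. The source of energies and coordinates is OrbMol v2, which is a neural network potential. Numbers mean gas-phase electronic energy, measured from the path's first minimum. For this ring closure I get a 25.3 kcal/mol barrier. The blind forecast of 26.0 kcal/mol for the barrier was 0.7 kcal/mol too high. For the step as a whole I note a reaction energy of 0.2 kcal/mol, from one end of the path to the other, where the products lie together as an ion pair. The barrier comes from a single initial conformer.

I want the bonds next. Wiberg bond orders stem from GFN2-xTB. I take C3-Br2 now. The reactant has C3-Br2 measuring 1.95 Å at the reactant end of the path. At the saddle point I read a C3-Br2 bond order of 0.58 at the transition state and a C3-Br2 distance of 2.44 Å in the transition state. The forecast of 2.60 Å for C3-Br2 lay 0.16 Å too long. Then N4-C3. The product has N4-C3 of length 1.51 Å in the path's last minimum. At the transition state I read an N4-C3 bond order of 0.30 at the saddle and an N4-C3 distance of 2.07 Å at the saddle point. The forecast of 2.05 Å for N4-C3 lay 0.02 Å too short. By these bond orders and distances, the transition state lies earlier than the forecaster pictured. The potential imitates ωB97M-V/def2-TZVPD. The uphill reaction energy belongs to the gas phase. A polar solvent stabilises the ammonium and bromide ions, and there such a ring closure runs downhill.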